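I read the drawing: `COc1c(ccc(c1)C(=O)N1[C@H]([C@@H](COC)C[C:1]1Cn1cccn1)c1nccs1)C(C)(C)C.COC([CH:9]=[CH2:7])=O>>[C@@H]1([C@@H](COC)C[C@:1](Cn2cccn2)([CH2:7][CH:9]C(OC)=O)N1C(c1cc(c(C(C)(C)C)cc1)OC)=O)c1nccs1`. C1 is the carbon with the unpaired electron. It sits in a five-membered ring and has three neighbours: the ring nitrogen, a ring methylene and a methylene that carries the pyrazole. The ring nitrogen bears a benzoyl group, and its aryl ring holds a tert-butyl group and a methoxy group. The ring carbon on the other side of that nitrogen bears the thiazole. On the other partner, C7 is the methylene end of the alkene and C9 bears the ester group. In the product the unpaired electron sits on C9. C1-C7 is the new bond. C7-C9 becomes single. I see no bond that breaks. As drawn, the step is an addition of a carbon radical to an alkene that bears an acceptor group.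

I have two questions now. How far apart are C1 and C7 in the transition structure? How much has C7-C9 stretched there? The alkene shows C7-C9 measuring 1.33 Å at the reactant end. Next come a C7-C9 distance of 1.36 Å at the saddle point and a C1-C7 distance of 2.25 Å at the saddle. Then I read a C1-C7 distance of 1.56 Å at the path's product end and a C7-C9 distance of 1.48 Å in the path's last minimum.

I turn to the energy. Both geometries and energies are those of a neural network potential named OrbMol v2. One note on the numbers: gas-phase electronic energy is meant, measured from the complex of both partners. How high is the climb? The calculation shows a barrier of 7.1 kcal/mol. And where does the step finish? I read a reaction energy of -17.2 kcal/mol between the path's two minima. The barrier starts from a single conformer and arrangement of the partners, and a lower one may exist. The potential was built to copy ωB97M-V in def2-TZVPD.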